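Look at the left-hand side of `C=[C:3]1[NH:8][C:7](=O)[C@@H:2]1C>>C=[C:3]=[CH:2]C.O=[C:7]=[NH:8]` and read off what each ring atom carries. You have one molecule with a ring of four atoms, running C2, C3, N8, C7 and back to C2. What does C7 carry? A carbonyl oxygen, and its neighbour N8 is an amide nitrogen with one hydrogen: this ring is a lactam. What sits on C3, the other neighbour of N8? It carries no hydrogen, and it holds a methylene group outside the ring through a carbon-carbon double bond. C2 stands between C3 and C7 and is the one stereocentre, with a hydrogen and a methyl group on it. All four ring bonds have a part in this step. Steps of two public data sets, computed anew, with the same pattern of forming, breaking and order-changing bonds between the same elements make up its class.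

Which bonds change, then? Two bonds break, C2-C7 and N8-C3, and these stand opposite each other in the ring. The ring opens at both of them, and one molecule gives two. No new bond joins atoms that were apart. The two remaining ring bonds stay in place: C2-C3 rises to a double bond, and N8-C7 rises to a double bond. No hydrogen moves between atoms, and the methylene double bond and the carbonyl group stand as drawn on both sides.

What comes away? One product is the allene `C=[C:3]=[CH:2]C`, where C3 now bears two double bonds, one to its methylene carbon and one to C2. The other is isocyanic acid, `[NH:8]=[C:7]=O`, where C7 now bears two double bonds, one to N8 and one to its oxygen.

The geometries come from B3LYP-D3(BJ)/def2-SVP; the barriers, electronic energies in the gas phase, count from the minimum at the reactant end of the path. This step's barrier is 64.9 kcal/mol at B3LYP/def2-SVP and 64.6 kcal/mol at B3LYP-D3(BJ)/def2-SVP: it moves by -0.3 kcal/mol. Of its class 85 steps are computed alike: for them that move has a median of -0.5 kcal/mol, and eight of ten lie between -0.8 kcal/mol and +0.1 kcal/mol: this step lies inside that span. Between B3LYP/def2-SVP and B3LYP-D3(BJ)/def2-SVP the class's median move is small, -0.5 kcal/mol: on a next step of this class computed alike it is the allowance that counts: 0.6 kcal/mol around the barrier at B3LYP/def2-SVP with the median added, as in eight of ten or more of these steps. For this step too the sum came within the allowance: 64.4 kcal/mol, 0.2 kcal/mol from its barrier at B3LYP-D3(BJ)/def2-SVP; with nothing added the two barriers lie 0.3 kcal/mol apart; this step is one of the 85 steps counted.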